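How high is the barrier of this step, and how far does the number differ from level to level: `C/[CH:1]=[CH:3]\C.C[C@@:9]1(C(F)(F)F)[O:7][O:5]1>>C[C@H:1]1[C@@H:3](C)[O:7]1.C[C:9](C(F)(F)F)=[O:5]`?

Start with the bonds. C1-O7 and C3-O7 have to form, and O7-O5 and O7-C9 have to break. That makes two bonds formed and two broken, all of them at O7, the one oxygen that changes partners. O5 stays on C9, and O5-C9 rises to a double bond, which gives the ketone on the right. C1-C3 drops to a single bond. The step drawn here, read from left to right, is an epoxidation of an alkene by a dioxirane.

Now look at the two molecules on the left. The alkene carries a methyl group on each of C1 and C3, and both groups stand on the same side of the double bond as drawn. The dioxirane is drawn as a three-membered ring. Its carbon C9 bears a methyl group and a trifluoromethyl group. Both methyl groups are still on C1 and C3 in the epoxide, and the two groups on C9 are still there in the ketone.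

The saddle point of this step and the minima on both sides were optimised at B3LYP-D3(BJ)/def2-SVP, and every other level here is a single point on those geometries. The structures stay as they are, and each level takes its own energy on them. How high does the saddle point stand above the separated molecules? How far do the numbers lie apart from one level to another? And what does the count look like from the complex of the two partners?

For the energies, here the level is B3LYP-D3(BJ)/def2-SVP in the gas phase, energies are told in electronic energy and a barrier is measured from the separated molecules, save where something else is named.

The shifts come first, each measured from the level of the optimisation. In the first single point the basis set stays as it was, and going from B3LYP-D3(BJ)/def2-SVP to B3LYP/def2-SVP//B3LYP-D3(BJ)/def2-SVP, in electronic energy in the gas phase, raises the barrier, counted from the separated molecules, by 6.5 kcal/mol. The second single point has both another density functional and another basis set, and going from B3LYP-D3(BJ)/def2-SVP to ωB97X-D/6-311+G(d,p)//B3LYP-D3(BJ)/def2-SVP, in electronic energy in the gas phase, raises the barrier, counted from the separated molecules, by 7.7 kcal/mol.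

Now the barriers themselves, in that order of levels, with the level of the optimisation at the head. With the saddle point and the minima on both sides kept as optimised at B3LYP-D3(BJ)/def2-SVP, the barrier in electronic energy above the separated molecules in the gas phase comes to 0.5 kcal/mol at B3LYP-D3(BJ)/def2-SVP, 7.0 kcal/mol at B3LYP/def2-SVP and 8.2 kcal/mol at ωB97X-D/6-311+G(d,p).

The reaction energies come next, in the same order of levels. The step as drawn has a -58.3 kcal/mol reaction energy in electronic energy between the separate, relaxed molecules of the two sides at B3LYP-D3(BJ)/def2-SVP in the gas phase. Beside it stands a -58.5 kcal/mol reaction energy in electronic energy between the separate, relaxed molecules of the two sides at B3LYP/def2-SVP//B3LYP-D3(BJ)/def2-SVP in the gas phase. Then comes a -61.9 kcal/mol reaction energy in electronic energy between the separate, relaxed molecules of the two sides at ωB97X-D/6-311+G(d,p)//B3LYP-D3(BJ)/def2-SVP in the gas phase.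

Back at the level of the optimisation, the last question turns to the other starting point. The saddle point carries a barrier of 6.8 kcal/mol in electronic energy above the complex of the two partners at B3LYP-D3(BJ)/def2-SVP in the gas phase. Counted from the complex of the two partners the barrier in electronic energy at B3LYP-D3(BJ)/def2-SVP in the gas phase is 6.3 kcal/mol higher than counted from the separated molecules. One caution: in a basis of this size each partner borrows the other's basis functions once the two are close, which lowers the complex and the transition state by a few kcal/mol against the separated molecules (basis-set superposition).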